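Note to self, start from the drawing: `CC(C)(C)[N:7]=[N+:4]=[N-:5].COC(=O)C[C:1]#[CH:9]>>COC(=O)C[c:1]1[n:7](C(C)(C)C)[n:4][n:5][cH:9]1`. That is the tert-butyl member. The azide `CC(C)(C)[N:7]=[N+:4]=[N-:5]` carries its tert-butyl group on N7, and N7 is one of the two azide atoms that gain a bond. The alkyne `[CH:9]#[C:1]CC(=O)OC` has a methylene and then the ester group on C1, with a hydrogen on C9. Two bonds form, N7-C1 and N5-C9. The product `COC(=O)C[c:1]1[cH:9][n:5][n:4][n:7]1C(C)(C)C` holds a ring of five atoms. In the cyanomethyl member the azide is `N#CC[N:7]=[N+:4]=[N-:5]`, with the cyanomethyl group on N7 and the same alkyne. The change sits directly on an atom that gains a bond.

From these structures the forecaster reasoned that the group on N7 would carry the whole difference between the two barriers. It reasoned that the broad tert-butyl group would meet repulsion as it nears C1 and its side chain. The forecaster expected the slender cyanomethyl group to tuck away from that chain at a small penalty. The forecaster argued that the azide should act as the electron-accepting partner here. It reasoned that the cyanomethyl group would lower the accepting orbital and leave N7 and N5 readier to bond. The tert-butyl group was thought to raise that orbital and slow the addition. The forecaster concluded that the cyanomethyl member would have the lower barrier. It also guessed how wide the gap between the two barriers would be.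

Here the level is ωB97M-V/def2-TZVP//B3LYP-D3(BJ)/def2-SVP in the gas phase, energies are told in electronic energy and a barrier is measured from the separated molecules, save where something else is named. The blind forecast that the cyanomethyl member would have the lower barrier holds: the barrier in electronic energy above the separated molecules at ωB97M-V/def2-TZVP//B3LYP-D3(BJ)/def2-SVP in the gas phase for the tert-butyl member, 19.6 kcal/mol, is higher than that for the cyanomethyl member, 15.7 kcal/mol. The size of the difference: the blind forecast of 3.0 kcal/mol for the gap by which the cyanomethyl member would lie below the other, both barriers taken in electronic energy above the separated molecules at ωB97M-V/def2-TZVP//B3LYP-D3(BJ)/def2-SVP in the gas phase, came out 0.9 kcal/mol too small, which counts as a hit. Read from the cyanomethyl member to the tert-butyl member, the barrier in electronic energy above the separated molecules at ωB97M-V/def2-TZVP//B3LYP-D3(BJ)/def2-SVP in the gas phase of the tert-butyl member lies 3.9 kcal/mol above that of the cyanomethyl member. For comparison, the barrier in electronic energy above the separated molecules at B3LYP-D3(BJ)/def2-SVP in the gas phase for the tert-butyl member, 12.4 kcal/mol, is higher than that for the cyanomethyl member, 8.7 kcal/mol.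

On to each transition state. Bond orders are Wiberg bond orders in the IAO basis and charges are IAO charges, at B3LYP-D3(BJ)/def2-SVP. The group stands on N7. The next bond to ask about is N7-C1, then N5-C9. The transition state is early in both members. Set side by side, the two members are about the same in the mean share of their change in bond order that the two forming bonds have made, the charge on N7, the charge on C1, the charge on C9 and the synchronicity, all at the transition state. At the far end of the path, with the ring closed, the reaction energy in electronic energy between the separate, relaxed molecules of the two sides at ωB97M-V/def2-TZVP//B3LYP-D3(BJ)/def2-SVP in the gas phase for the tert-butyl member, -72.4 kcal/mol, is higher than that for the cyanomethyl member, -78.2 kcal/mol.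

N5 stands two bonds from N7 in the azide, at the end of the chain of three nitrogens. On that atom, the charge on N5 at the transition state of the cyanomethyl member, -0.13 e, is more positive than that at the transition state of the tert-butyl member, -0.18 e. Does the charge on N5 go along with the barrier in this pair?

In this pair the lower barrier in electronic energy above the separated molecules at ωB97M-V/def2-TZVP//B3LYP-D3(BJ)/def2-SVP in the gas phase goes with the less negative charge on N5 at the transition state.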